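I start with what is drawn. In `O=[C:5]=[C:1](F)F` two fluorines sit on C1, and C1 is double-bonded to C5, which carries the oxygen. In `CC(C)(C)C[C:6]#[CH:4]` the triple bond stands at the end of the chain: C4 carries one hydrogen, and C6 carries a methylene with a tert-butyl group on it. That settles the four reacting carbons: fluorines on C1, oxygen on C5, hydrogen on C4, the side chain on C6.

Now the whole change as drawn: `O=[C:5]=[C:1](F)F.CC(C)(C)C[C:6]#[CH:4]>>CC(C)(C)C[C:6]1=[CH:4][C:1](F)(F)[C:5]1=O`. The step drawn here, read from left to right, is a [2+2] cycloaddition of a ketene with an alkyne to a cyclobutenone. Two bonds form, C1-C4 and C5-C6. The product holds a four-membered ring of C1, C5, C6 and C4. C1-C5 drops to a single bond. C6-C4 drops to a double bond. The oxygen stays on C5 and the fluorines stay on C1. I commit to that bookkeeping.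

Next, the calculation. The saddle point and the minima on both sides were optimised at B3LYP-D3(BJ)/def2-SVP, in gas phase. Two other levels, B3LYP/def2-SVP and M06-2X/6-311+G(d,p), are single points on those geometries. How high is the barrier of this step? How far does that number differ from level to level? Here the level is B3LYP-D3(BJ)/def2-SVP in the gas phase, energies are told in electronic energy and a barrier is measured from the separated molecules, save where something else is named.

I take the shifts, in the order of the names. Going from B3LYP-D3(BJ)/def2-SVP to B3LYP/def2-SVP//B3LYP-D3(BJ)/def2-SVP, in electronic energy in the gas phase, raises the barrier, counted from the separated molecules, by 5.3 kcal/mol. On to the other single point: going from B3LYP-D3(BJ)/def2-SVP to M06-2X/6-311+G(d,p)//B3LYP-D3(BJ)/def2-SVP, in electronic energy in the gas phase, raises the barrier, counted from the separated molecules, by 2.6 kcal/mol.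

Now the barriers themselves, in the same order. I begin where the geometry was found, and there the step has a barrier that comes to 3.5 kcal/mol above the separated molecules, in electronic energy at B3LYP-D3(BJ)/def2-SVP in the gas phase. The next entry on my list is a barrier that comes to 8.8 kcal/mol above the separated molecules, in electronic energy at B3LYP/def2-SVP//B3LYP-D3(BJ)/def2-SVP in the gas phase. The third entry is a barrier that comes to 6.1 kcal/mol above the separated molecules, in electronic energy at M06-2X/6-311+G(d,p)//B3LYP-D3(BJ)/def2-SVP in the gas phase.

What separates the two ends of the step? I write down a reaction energy of -73.4 kcal/mol between the separate, relaxed molecules of the two sides, in electronic energy at B3LYP-D3(BJ)/def2-SVP in the gas phase. Next to it goes a reaction energy of -68.0 kcal/mol between the separate, relaxed molecules of the two sides, in electronic energy at B3LYP/def2-SVP//B3LYP-D3(BJ)/def2-SVP in the gas phase. The list closes with a reaction energy of -71.6 kcal/mol between the separate, relaxed molecules of the two sides, in electronic energy at M06-2X/6-311+G(d,p)//B3LYP-D3(BJ)/def2-SVP in the gas phase.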